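In `COC[C:2](=[O:7])[CH:3]=[C:10]=[O:8]`, C2 carries a methoxymethyl group and the carbonyl oxygen O7. Its neighbour C3 bears one hydrogen and leads to the ketene carbon C10, which ends in O8. In `C[CH:4]=[O:5]`, C4 carries a methyl group, a hydrogen and the carbonyl oxygen O5. The whole step reads `COC[C:2](=[O:7])[CH:3]=[C:10]=[O:8].C[CH:4]=[O:5]>>COC[C:2]1=[CH:3][C:10](=[O:8])[O:5][C@H:4](C)[O:7]1`.

What kind of step is this? The step drawn here, read from left to right, is a [4+2] cycloaddition of an alpha-oxoketene with a carbonyl compound to a 1,3-dioxin-4-one.

Which bonds must change? O7-C4 forms, and C10-O5 forms. C2-C3 rises to a double bond. O7-C2 drops to a single bond, C3-C10 drops to a single bond, and C4-O5 drops to a single bond. The product holds a six-membered ring.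

What might one foresee from the structures? The forecaster reasoned that C10 should be strongly electrophilic. It judged the match with the lone pairs of O5 very good. The forecaster reasoned that the methoxymethyl group should change little. It expected a reactive cumulene to cross its barrier readily. The forecaster reasoned that two pi bonds would be traded for two new sigma bonds. It expected the loss of the cumulene and the new conjugated ring to make the step release energy clearly.

How high is the barrier? Energies are given in electronic energy at ωB97M-V/def2-TZVP//B3LYP-D3(BJ)/def2-SVP in the gas phase, unless something else is named, and a barrier is counted from the separated molecules. The calculation finds a barrier in electronic energy above the separated molecules at ωB97M-V/def2-TZVP//B3LYP-D3(BJ)/def2-SVP in the gas phase that comes to 3.1 kcal/mol. The blind forecast of 12.0 kcal/mol for the barrier in electronic energy above the separated molecules at ωB97M-V/def2-TZVP//B3LYP-D3(BJ)/def2-SVP in the gas phase came out 8.9 kcal/mol too high.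

What do the other kinds of energy say? Next in line stands a barrier in electronic energy with zero-point energy above the separated molecules at ωB97M-V/def2-TZVP//B3LYP-D3(BJ)/def2-SVP in the gas phase that comes to 5.2 kcal/mol. The enthalpy of activation is the difference in enthalpy between the saddle point and the starting point of the count. For this quantity there is a barrier in enthalpy above the separated molecules at ωB97M-V/def2-TZVP//B3LYP-D3(BJ)/def2-SVP in the gas phase that comes to 4.4 kcal/mol. The step to free energy brings a barrier in free energy (harmonic, 1 atm) above the separated molecules at ωB97M-V/def2-TZVP//B3LYP-D3(BJ)/def2-SVP in the gas phase that comes to 17.6 kcal/mol. Another treatment of the low modes brings a barrier in free energy (low modes after Grimme, 1 atm) above the separated molecules at ωB97M-V/def2-TZVP//B3LYP-D3(BJ)/def2-SVP in the gas phase that comes to 17.9 kcal/mol. The change of standard state comes as a barrier in free energy (harmonic, 1 M) above the separated molecules at ωB97M-V/def2-TZVP//B3LYP-D3(BJ)/def2-SVP in the gas phase that comes to 15.7 kcal/mol. Both changes at once give a barrier in free energy (low modes after Grimme, 1 M) above the separated molecules at ωB97M-V/def2-TZVP//B3LYP-D3(BJ)/def2-SVP in the gas phase that comes to 16.0 kcal/mol.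

Where does the count begin? The two partners can also meet in a complex, the minimum at the reactant end of the path. From there the saddle point stands at a barrier in electronic energy above the complex of the two partners at ωB97M-V/def2-TZVP//B3LYP-D3(BJ)/def2-SVP in the gas phase that comes to 8.6 kcal/mol. The same start yields a barrier in free energy (harmonic, 1 M) above the complex of the two partners at ωB97M-V/def2-TZVP//B3LYP-D3(BJ)/def2-SVP in the gas phase that comes to 11.3 kcal/mol. Counted from the complex of the two partners the barrier in electronic energy at B3LYP-D3(BJ)/def2-SVP in the gas phase is 7.0 kcal/mol higher than counted from the separated molecules. One caution: in a basis of this size each partner borrows the other's basis functions once the two are close, which lowers the complex and the transition state by a few kcal/mol against the separated molecules (basis-set superposition).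

Where does the step lead? The two sides differ by a -30.7 kcal/mol reaction energy in electronic energy between the separate, relaxed molecules of the two sides at ωB97M-V/def2-TZVP//B3LYP-D3(BJ)/def2-SVP in the gas phase. The blind forecast of -22.0 kcal/mol for the reaction energy in electronic energy between the separate, relaxed molecules of the two sides at ωB97M-V/def2-TZVP//B3LYP-D3(BJ)/def2-SVP in the gas phase came out 8.7 kcal/mol too high. The path has a -25.3 kcal/mol reaction energy in electronic energy between the minima at the two ends of the path at ωB97M-V/def2-TZVP//B3LYP-D3(BJ)/def2-SVP in the gas phase. The geometry level has a -23.5 kcal/mol reaction energy in electronic energy between the minima at the two ends of the path at B3LYP-D3(BJ)/def2-SVP in the gas phase.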